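Student: Fluoride meets fluoroethane; which bonds can it attack, and how high is each barrier?

Start with what the drawings show. The anion `[F-:9]` carries a formal negative charge and has nothing attached to it. Its partner, `[CH3:6][CH2:1][F:7]`, is a chain of two carbons. C1 is a methylene carbon that holds the fluorine F7. Next to it sits C6, a methyl carbon, and H6 is one of its hydrogens. The incoming F9 therefore has two places to go: the carbon that bears the leaving group, or a hydrogen on the neighbouring carbon.

That is the fork. In the anti elimination, written `[F-:9].[CH3:6][CH2:1][F:7]>>[FH:9].[CH2:6]=[CH2:1].[F-:7]`, F9-H6 forms, H6-C6 breaks and C1-F7 breaks, while C6-C1 rises to a double bond. The products are `F`, `C=C` and `[F-]`. In the substitution at a primary carbon, written `[F-:9].C[CH2:1][F:7]>>C[CH2:1][F:9].[F-:7]`, F9-C1 forms and C1-F7 breaks. Look at what comes out: `CCF` and a fluoride ion, the same two species that went in, with only the labels exchanged.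

Several questions are open. How far has each bond changed at each saddle point? Do the bonds of one path change evenly? How high does each barrier stand above the common starting point?

A word on the measure before we follow the bonds: the bond orders are of Wiberg's kind, in the IAO basis, at B3LYP-D3(BJ)/ma-def2-SVP (with p functions on hydrogen).

Take the elimination. The proton H6 is passed from carbon to fluorine, and the two bonds it is part of can be asked about as a pair. In the optimised saddle point, F9-H6 stands at 64% of its change in bond order at the transition state of the anti elimination path, and H6-C6 stands at 65% of its change in bond order. On that pair, H6-C6 and F9-H6 are about equally far along at the transition state of the anti elimination path. At the other end of the chain the leaving group departs, and C1-F7 stands at 55% of its change in bond order at the transition state of the anti elimination path. Over the whole set, on average the three forming and breaking bonds stand at 61% of their change in bond order. As for its place along the path, the transition state of the anti elimination path is late.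

Now the substitution, where one carbon holds both fluorines at once. Here F9-C1 stands at 43% of its change in bond order at the transition state of the substitution at a primary carbon path, and C1-F7 stands at 59% of its change in bond order. Set against each other, C1-F7 is further along than F9-C1 at the transition state of the substitution at a primary carbon path. For this saddle point, on average the two forming and breaking bonds stand at 51% of their change in bond order at the transition state of the substitution at a primary carbon path, and the transition state of the substitution at a primary carbon path is central.

How evenly do the bonds change on each path? The computed measure of that is the synchronicity, and the synchronicity at the transition state of the anti elimination path, 0.95, is larger than that at the transition state of the substitution at a primary carbon path, 0.85.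

Next come the energies, and they need a convention: energies are given in electronic energy at ωB97M-V/def2-TZVP//B3LYP-D3(BJ)/ma-def2-SVP (with p functions on hydrogen) in a conductor-like polarizable continuum model of acetonitrile, unless something else is named, and a barrier is counted from the separated molecules; the geometries were optimised in that medium too.

What does each path end in? You have already seen that the substitution returns its own starting species, whereas the elimination yields three separate products. In numbers, the reaction energy in electronic energy between the separate, relaxed molecules of the two sides at ωB97M-V/def2-TZVP//B3LYP-D3(BJ)/ma-def2-SVP (with p functions on hydrogen) in a conductor-like polarizable continuum model of acetonitrile on the substitution at a primary carbon path, 0.0 kcal/mol, is lower than that on the anti elimination path, 16.3 kcal/mol.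

Then the barriers, both counted from the same pair of starting molecules. The calculation finds that going from the anti elimination path to the substitution at a primary carbon path lowers the barrier in electronic energy above the separated molecules at ωB97M-V/def2-TZVP//B3LYP-D3(BJ)/ma-def2-SVP (with p functions on hydrogen) in a conductor-like polarizable continuum model of acetonitrile by 2.8 kcal/mol, from 23.8 kcal/mol to 21.0 kcal/mol. The verdict on the fork is that the substitution at a primary carbon path is favoured over the anti elimination path, of the paths computed.

You may also ask what the barriers look like when the energies are taken from the method that supplied the geometries; there, the barrier in electronic energy above the separated molecules at B3LYP-D3(BJ)/ma-def2-SVP (with p functions on hydrogen) in a conductor-like polarizable continuum model of acetonitrile on the anti elimination path, 26.0 kcal/mol, is higher than that on the substitution at a primary carbon path, 23.8 kcal/mol.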